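Which bonds change in this step, and how firmly can I lean on one figure for its barrier?

Let us start with the groups at the reacting atoms in `FC(F)[C@@H:9]([O:2][CH:1]=[CH2:7])[CH:6]=[CH2:4]>>FC(F)/[CH:9]=[CH:6]\[CH2:4][CH2:7][CH:1]=[O:2]`. As drawn, from left to right, this step is a Claisen-type [3,3]-sigmatropic rearrangement of an allyl vinyl or allyl aryl ether, sulfide or amine.

Read the reactant outward from the ether oxygen O2, which has two carbon neighbours. On one side stands C1, a vinyl carbon bearing one hydrogen and joined by a double bond to the methylene end C7. On the other side stands C9, a stereocentre as drawn. It bears one hydrogen, a difluoromethyl group and another vinyl group, made up of C6, with one hydrogen, and the methylene end C4. The difluoromethyl group is the one substituent beside the reacting atoms, and its two fluorine atoms stay on their carbon throughout the step as drawn.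

Now the bonds. The methylene ends C7 and C4 are unconnected in the reactant, and C7-C4 forms. O2-C9 breaks. The other four bonds change their order: C1-O2 rises to a double bond, C9-C6 rises to a double bond, C7-C1 drops to a single bond and C6-C4 drops to a single bond. At the saddle point the reacting atoms C7, C1, O2, C9, C6 and C4 form a ring of six atoms, a chair.

The product is an open chain with an aldehyde group at C1 and a new double bond between C9 and C6. C9 now bears the difluoromethyl group on that double bond, drawn cis to the chain on C6, and C7 and C4 are two linked methylene groups.

Both barriers are electronic energies in the gas phase, counted from the reactant at its lowest located minimum, on geometries from B3LYP-D3(BJ)/def2-SVP. Between B3LYP-D3(BJ)/def2-SVP and ωB97M-V/def2-TZVP this step's barrier moves by +6.7 kcal/mol: from 25.7 kcal/mol to 32.4 kcal/mol. Eight of ten of the 2,091 steps of its class computed alike show a move between +4.8 kcal/mol and +7.6 kcal/mol, with a median of +6.1 kcal/mol: this step lies inside that span. The barrier at B3LYP-D3(BJ)/def2-SVP with the class's median added came within 1.5 kcal/mol of the barrier at ωB97M-V/def2-TZVP in eight of ten or more of these steps: allow for as much on a next step of the class. This step's own sum, 31.8 kcal/mol, misses its barrier at ωB97M-V/def2-TZVP by 0.6 kcal/mol: within the allowance.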